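`C/[N:1]=[C:8](\C(F)(F)F)[O:5][c:3]1cccc(-c2ncco2)c1`

Bonds to track: C3-N1 has to form and C3-O5 has to break. Both meet at C3. C3 is the atom to watch. The step as drawn: `C/[N:1]=[C:8](\C(F)(F)F)[O:5][c:3]1cccc(-c2ncco2)c1>>C[N:1]([C:8](C(F)(F)F)=[O:5])[c:3]1cccc(-c2ncco2)c1`. The step drawn here, read from left to right, is a Chapman rearrangement.

Reading the left side: C3 is a carbon of a benzene ring, and O5 ties it to C8. C8 carries the trifluoromethyl group and is double-bonded to N1, and N1 carries the methyl group. So C3 and N1 are linked through O5 and C8, and C3 has to trade O5 for N1.

Reading the right side: N1 holds three carbons, namely the methyl carbon, C3 and C8. O5 stands on C8 alone. As drawn, O5-C8 rises to a double bond and C8-N1 drops to a single bond. C8 keeps the trifluoromethyl group and N1 keeps the methyl group. The benzene ring also carries a five-membered oxazole ring, meta to C3, on both sides of the arrow; that ring is joined through its carbon between oxygen and nitrogen.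

Conventions for the walk from the reactant end to the product end: unless something else is named, barriers are counted from the minimum at the reactant end of the path and given in electronic energy, in the gas phase, at B3LYP-D3(BJ)/def2-SVP. For anything on how far a bond has changed, the bond orders are of Wiberg's kind, in the IAO basis and the charges are IAO charges.

Look at C3 and its two partners, N1 and O5: once 4% of the stretch of the path in which the bonds change lies behind, the electronic energy at B3LYP-D3(BJ)/def2-SVP in the gas phase has come to 21.8 kcal/mol above the minimum at the reactant end of the path; C3-N1 measures 2.24 Å (bond order 0.06), C3-O5 measures 1.46 Å (0.90).

Where does the transition state lie? The transition state is reached at 44% of the stretch of the path in which the bonds change. How high does it stand? The climb comes out as a barrier of 43.6 kcal/mol at B3LYP-D3(BJ)/def2-SVP in the gas phase, in electronic energy, above the minimum at the reactant end of the path. A second evaluation gives a barrier of 45.1 kcal/mol at ωB97M-V/def2-TZVP//B3LYP-D3(BJ)/def2-SVP in the gas phase, in electronic energy, above the minimum at the reactant end of the path.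

Is this transition state early or late? Early or late is judged here by the bond orders: on average the two forming and breaking bonds have come 47% of their way at the transition state (early under 40%, late over 60%), which makes it central; the place on the way, in per cent of the stretch, is a second measure. Along the path the bonds change in one stage.

What do C3-N1 and C3-O5 look like past the top? Once 74% of the stretch of the path in which the bonds change lies behind, the electronic energy at B3LYP-D3(BJ)/def2-SVP in the gas phase has come to 24.0 kcal/mol above the minimum at the reactant end of the path; C3-N1 measures 1.67 Å (bond order 0.83), C3-O5 measures 2.08 Å (0.12). The point at 74% of that stretch is not the path's end: its energy stands 43.8 kcal/mol above the minimum at the product end of the path. The step has a -19.8 kcal/mol reaction energy at B3LYP-D3(BJ)/def2-SVP in the gas phase, in electronic energy, between the minima at the two ends of the path.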